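The ring of `O=[C:9]1[CH2:1][CH:8]=[C:2](C2CC2)[C@@H:5](c2ccccc2)[O:4]1` has six members, and its substituents are easy to place. C5 carries a phenyl group and one hydrogen, and it is bonded to the ring oxygen O4. Its neighbour C2 carries a cyclopropyl group and is double-bonded to C8, which carries one hydrogen. C1 is a methylene group between C8 and the carbonyl carbon C9, and C9 closes the ring through O4. So this is a cyclic ester with one carbon-carbon double bond in the ring, and the phenyl and cyclopropyl groups stand on the neighbouring ring carbons C5 and C2. C5 is also the one stereocentre of the ring as drawn.

The reaction as drawn is `O=[C:9]1[CH2:1][CH:8]=[C:2](C2CC2)[C@@H:5](c2ccccc2)[O:4]1>>O=[C:9]=[O:4].c1ccc(/[CH:5]=[C:2](/C2CC2)[CH:8]=[CH2:1])cc1`. Two bonds break, C1-C9 and C5-O4. These are the two bonds that tie C9 and O4 to the four ring carbons. The ester unit leaves as carbon dioxide, `O=[C:9]=[O:4]`, and O4-C9 rises to a double bond. The carbonyl bond at C9 is a double bond on both sides of the arrow. Among the four carbons that stay, C1-C8 rises to a double bond, C2-C5 rises to a double bond, and C8-C2 drops to a single bond. What remains is the diene `[CH2:1]=[CH:8]/[C:2](=[CH:5]\c1ccccc1)C1CC1`, a chain running from the methylene end C1 through C8 and C2 to C5, with the cyclopropyl group on C2 and the phenyl group on C5. C5 is a stereocentre no longer, and both groups come through with their own rings as drawn. Among the labelled atoms the reactant has one double bond drawn, and the products have three.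

How high is the barrier for this loss of carbon dioxide?

Energies are electronic, at B3LYP-D3(BJ)/def2-SVP; the barrier is counted from the minimum at the reactant end of the path; each number in a solvent rests on single points at the gas-phase geometries and is set against the gas phase; 0.5 kcal/mol or less counts as about the same. The calculation gives this step a barrier of 40.0 kcal/mol in the gas phase. The conductor-like model lowers the barrier by 2.9 kcal/mol in acetonitrile and lowers it by 1.4 kcal/mol in toluene. SMD lowers the barrier by 2.1 kcal/mol in acetonitrile and lowers it by 1.0 kcal/mol in toluene. The two continuum models part most for acetonitrile: SMD gives a barrier 0.8 kcal/mol higher than the conductor-like model. By charge is meant the IAO charge. The labelled atoms are the ring atoms as drawn, C1, C8, C2, C5, O4 and C9: C1-C9 and C5-O4 break, C1-C8, C2-C5 and O4-C9 rise to double bonds, and C8-C2 drops to a single bond. At the transition state the labelled atoms bear about as much charge, signs aside, as at the reactant end of the path. In every 100 steps computed alike whose labelled atoms bear about as much charge, signs aside, at the transition state, acetonitrile in the conductor-like model lowers the barrier in 46, raises it in 18 and leaves it about the same in 36: this step belongs to the 46 with the lower barrier; in SMD acetonitrile lowers this step's barrier. B3LYP-D3(BJ)/def2-SVP puts this step's gas-phase barrier too low: on the same geometries ωB97M-V/def2-TZVP gives 48.2 kcal/mol.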